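In `C[C:2]#[N+:9][O-:5].FC(F)(F)Oc1ccc([C:1]#[N:8])cc1>>C[c:2]1[n:9][o:5][c:1](-c2ccc(OC(F)(F)F)cc2)[n:8]1`, two bonds have to be made, C2-N8 and O5-C1, and no link between atoms has to be cut outright. The step drawn here, read from left to right, is a 1,3-dipolar cycloaddition of a nitrile oxide to a nitrile. The molecule `C[C:2]#[N+:9][O-:5]` is acetonitrile oxide, a chain of the three reacting atoms C2, N9 and O5. C2 bears a methyl group and is joined to N9 by a triple bond. N9 carries a formal positive charge, and O5, bonded to N9 by a single bond, carries a formal negative charge. The other molecule, `[N:8]#[C:1]c1ccc(OC(F)(F)F)cc1`, is a substituted benzonitrile. Its cyano group, with C1 joined to N8 by a triple bond, stands on a benzene ring, and para to that group the ring bears a trifluoromethoxy group, whose oxygen links the ring to a carbon with three fluorines. Neither C1 nor N8 has a formal charge, and C1 bears no hydrogen; neither does C2. The two ends of the chain meet the two atoms of the cyano group crosswise by element: carbon C2 bonds to nitrogen N8, and oxygen O5 bonds to carbon C1. The methyl group and the substituted benzene ring stand outside the list of changing bonds. The product `C[c:2]1[n:9][o:5][c:1](-c2ccc(OC(F)(F)F)cc2)[n:8]1` is an oxadiazole, a five-membered ring in which C2-N8 and O5-C1 are the new bonds. C2 now bears the methyl group within the ring, C1 bears the substituted benzene ring, and no atom carries a formal charge. The geometries come from B3LYP-D3(BJ)/def2-SVP; the barriers, electronic energies in the gas phase, count from the separated molecules. This step's barrier is 14.3 kcal/mol at B3LYP/def2-SVP and 9.5 kcal/mol at B3LYP-D3(BJ)/def2-SVP: it moves by -4.8 kcal/mol. In its class, 32 steps computed alike, the same change comes to -5.1 kcal/mol in the median and to between -5.7 kcal/mol and -4.3 kcal/mol in eight of ten: this step lies inside that span. What to allow for on a next step of this class computed alike: 0.8 kcal/mol around the barrier at B3LYP/def2-SVP with the class's median added, as in eight of ten or more of these steps. For this step too the sum came within the allowance: 9.2 kcal/mol, 0.3 kcal/mol from its barrier at B3LYP-D3(BJ)/def2-SVP; taken as it is, the barrier at B3LYP/def2-SVP misses that at B3LYP-D3(BJ)/def2-SVP by 4.8 kcal/mol; this step is itself among the 32 steps counted.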